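`C[C:2]1=[CH:1][C@@H:8](OC(F)(F)F)[O:7]1`

Look at the four-membered ring in front of you. It holds C1, C2, C8 and O7, and O7 is its one heteroatom. C2 carries a methyl group and is doubly bonded to C1, which carries a hydrogen. C8 is the saturated ring carbon: it carries a hydrogen and a trifluoromethoxy group, and it is bonded to C1 and to O7. The ring oxygen is therefore bonded to both substituted carbons, the one with the methyl group and the one with the trifluoromethoxy group.

Here is the step as drawn: `C[C:2]1=[CH:1][C@@H:8](OC(F)(F)F)[O:7]1>>C[C:2](/[CH:1]=[CH:8]\OC(F)(F)F)=[O:7]`.

As drawn, from left to right, this step is a four-electron ring opening of a 2H-oxete.

What has to change? O7-C8 breaks, O7-C2 rises to a double bond, C1-C8 rises to a double bond, and C2-C1 drops to a single bond. The methyl group ends up on a carbonyl carbon, the trifluoromethoxy group on an alkene carbon, and the product as drawn is an open chain.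

Now your questions. How high is the saddle point between these two ends? And when somebody quotes the barrier of this step, does that one saddle point carry one number or several?

Fix the convention now: what follows is electronic energy at ωB97M-V/def2-TZVP on geometries from B3LYP-D3(BJ)/def2-SVP in the gas phase wherever nothing else is named, with each barrier counted from the reactant at its lowest located minimum. On that footing, the step faces a barrier in electronic energy above the reactant at its lowest located minimum at ωB97M-V/def2-TZVP//B3LYP-D3(BJ)/def2-SVP in the gas phase that comes to 34.4 kcal/mol.

What happens when the vibrations enter, starting from their ground state? Take in the zero-point energy, and the calculation arrives at a barrier in electronic energy with zero-point energy above the reactant at its lowest located minimum at ωB97M-V/def2-TZVP//B3LYP-D3(BJ)/def2-SVP in the gas phase that comes to 32.4 kcal/mol. Go on to enthalpy, and the step carries a barrier in enthalpy above the reactant at its lowest located minimum at ωB97M-V/def2-TZVP//B3LYP-D3(BJ)/def2-SVP in the gas phase that comes to 32.6 kcal/mol. And free energy? With harmonic vibrations, this step has a barrier in free energy (harmonic, 1 atm) above the reactant at its lowest located minimum at ωB97M-V/def2-TZVP//B3LYP-D3(BJ)/def2-SVP in the gas phase that comes to 32.0 kcal/mol.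

You can also treat the soft vibrations differently. The treatment of low modes after Grimme gives each vibration an entropy between that of a harmonic oscillator and that of a free rotor, closer to the rotor the softer the vibration, while zero-point energy and enthalpy stay harmonic. With that treatment, the step comes out with a barrier in free energy (low modes after Grimme, 1 atm) above the reactant at its lowest located minimum at ωB97M-V/def2-TZVP//B3LYP-D3(BJ)/def2-SVP in the gas phase that comes to 32.2 kcal/mol.

One choice remains, the standard state. Change it in the harmonic treatment, and you get a barrier in free energy (harmonic, 1 M) above the reactant at its lowest located minimum at ωB97M-V/def2-TZVP//B3LYP-D3(BJ)/def2-SVP in the gas phase that comes to 32.0 kcal/mol. Change it with the low modes treated after Grimme, and you get a barrier in free energy (low modes after Grimme, 1 M) above the reactant at its lowest located minimum at ωB97M-V/def2-TZVP//B3LYP-D3(BJ)/def2-SVP in the gas phase that comes to 32.2 kcal/mol.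

Where does the step lead, then? The path shows a reaction energy in electronic energy between the minima at the two ends of the path at B3LYP-D3(BJ)/def2-SVP in the gas phase that comes to -22.2 kcal/mol. The step has a reaction energy in electronic energy between the minima at the two ends of the path at ωB97M-V/def2-TZVP//B3LYP-D3(BJ)/def2-SVP in the gas phase that comes to -18.7 kcal/mol.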